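`C=CC[N+:9](=[CH2:4])[O-:1].C[C:5](C=O)=[CH2:3]`

The ring in which the bonds change at the saddle point has five atoms, O1, N9, C4, C3 and C5, and they come from the two molecules of `C=CC[N+:9](=[CH2:4])[O-:1].C[C:5](C=O)=[CH2:3]>>C=CC[N:9]1[CH2:4][CH2:3][C@@:5](C)(C=O)[O:1]1`. As drawn, from left to right, this step is a 1,3-dipolar cycloaddition of a nitrone to an alkene. The nitrone `C=CC[N+:9](=[CH2:4])[O-:1]` supplies three of these atoms. N9 bears the formal positive charge and an allyl group; it is double-bonded to C4, a methylene end, and single-bonded to O1, which bears the formal negative charge. The alkene `C[C:5](C=O)=[CH2:3]` supplies the other two: C3 is a methylene end, and C5 bears a methyl group and a formyl group. Two bonds form, C4-C3 between the two methylene ends and O1-C5 between the nitrone oxygen and the substituted alkene carbon. C4-N9 drops to a single bond, and C3-C5 drops to a single bond. The saddle point is exo, with formyl as the reference group, and s-cis. The product `C=CC[N:9]1[CH2:4][CH2:3][C@@:5](C)(C=O)[O:1]1` holds a new five-membered ring with nitrogen and oxygen adjacent; its formal charges are gone, and C5 is now a stereocentre bearing O1, C3, the methyl group and the formyl group. The two barriers are taken from the separated molecules; one level serves throughout, B3LYP-D3(BJ)/def2-SVP, for geometries and harmonic frequencies too; free energies are for ideal gases at 1 atm each, 298.15 K; in this class two molecules meet at the saddle point. The Gibbs free energy of activation is the electronic barrier plus the changes in zero-point energy and thermal enthalpy, plus the entropy term, which is minus the temperature times the change in entropy. In free energy the barrier of this step reads 17.6 kcal/mol, in electronic energy 3.3 kcal/mol: they differ by the correction, +14.3 kcal/mol. +13.4 kcal/mol is the entropy term by itself: where two molecules moved and turned freely, one unit does so at the saddle point, and the rest has become vibration. In the 318 steps counted for this class the median correction is +14.6 kcal/mol, four in five from +13.6 kcal/mol to +15.5 kcal/mol; this step's correction lies inside that range. Adding 14.6 kcal/mol to the electronic barrier of each of these steps gave the one in free energy to within 1.0 kcal/mol in at least four cases in five: the margin to keep. The rule's answer for this step is 17.9 kcal/mol, the calculated barrier 17.6 kcal/mol; they part by 0.3 kcal/mol: inside the margin.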